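`CO[c:5]1o[cH:8][cH:9][cH:3]1.O=[N+]([O-])[CH:7]=[CH2:4]`

Look at the two drawn reactions before any number. You have the same furan in both, `CO[c:5]1[cH:3][cH:9][cH:8]o1`, with its methoxy group on C5, the ring carbon next to the ring oxygen. Its partner is an alkene with a bare methylene end, C4, and a second carbon, C7, that carries the group we vary. In one member that group is nitro, `[CH2:4]=[CH:7][N+](=O)[O-]`; in the other it is trifluoroacetyl, `[CH2:4]=[CH:7]C(=O)C(F)(F)F`. Which bonds must form? C5-C4 and C8-C7. The one change therefore sits directly on an atom that gains a bond.

What would you expect from the structures alone? The forecaster reasoned that the nitro group would lower the alkene's empty orbital strongly but mistakenly took the group to hold the charge in a localized way, when nitro in fact spreads such charge over its oxygens by resonance. It reasoned that the trifluoroacetyl carbonyl would pass the developing charge on to its oxygen. It thought the trifluoromethyl group would strengthen the pull of that carbonyl. It expected the ketone partner to distort less than the nitro partner. The forecaster concluded that the trifluoroacetyl member would have the lower barrier, and it put a figure on the gap.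

Take the barriers. What follows is electronic energy at ωB97M-V/def2-TZVP on geometries from B3LYP-D3(BJ)/def2-SVP in the gas phase wherever nothing else is named, with each barrier counted from the separated molecules. The blind forecast that the trifluoroacetyl member would have the lower barrier holds: the barrier in electronic energy above the separated molecules at ωB97M-V/def2-TZVP//B3LYP-D3(BJ)/def2-SVP in the gas phase for the nitro member, 14.6 kcal/mol, is higher than that for the trifluoroacetyl member, 13.2 kcal/mol. Now the gap itself. The blind forecast of 2.0 kcal/mol for the gap by which the trifluoroacetyl member would lie below the other, both barriers taken in electronic energy above the separated molecules at ωB97M-V/def2-TZVP//B3LYP-D3(BJ)/def2-SVP in the gas phase, came out 0.6 kcal/mol too large, which counts as a hit. How far apart do the two barriers stand? The barrier in electronic energy above the separated molecules at ωB97M-V/def2-TZVP//B3LYP-D3(BJ)/def2-SVP in the gas phase of the nitro member lies 1.4 kcal/mol above that of the trifluoroacetyl member. For comparison, the barrier in electronic energy above the separated molecules at B3LYP-D3(BJ)/def2-SVP in the gas phase for the trifluoroacetyl member, 7.8 kcal/mol, is lower than that for the nitro member, 10.3 kcal/mol.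

Now look at each transition state. Both are endo, the reacting atoms form a ring of six atoms, and in the trifluoroacetyl member the carbonyl group is turned s-cis to the reacting C4-C7 double bond. Bond orders are Wiberg bond orders in the IAO basis, at B3LYP-D3(BJ)/def2-SVP. Begin with C8-C7, the bond that forms at the carbon carrying the varied group. How long is it? C8-C7 at the transition state of the nitro member, 2.20 Å, is shorter than that bond at the transition state of the trifluoroacetyl member, 2.44 Å. How far has it come? The share of its change in bond order that C8-C7 has made at the transition state of the nitro member, 39%, is larger than that at the transition state of the trifluoroacetyl member, 26%.

Turn to the other new bond, C5-C4, which joins the methoxy-bearing carbon to the methylene end. What is its length in each member? C5-C4 at the transition state of the nitro member, 2.05 Å, is longer than that bond at the transition state of the trifluoroacetyl member, 1.93 Å. And how far has it come? The share of its change in bond order that C5-C4 has made at the transition state of the trifluoroacetyl member, 56%, is larger than that at the transition state of the nitro member, 48%.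

Now read each member on its own. In the nitro member, C8-C7 at the transition state of the nitro member, 2.20 Å, is longer than C5-C4, 2.05 Å. In the other member, C8-C7 at the transition state of the trifluoroacetyl member, 2.44 Å, is longer than C5-C4, 1.93 Å. On the bond orders of that same structure, at the transition state of the trifluoroacetyl member, C8-C7 is less advanced than C5-C4. Where do these structures stand on the path? The transition state is central in both members.

And where does the step end? The reaction energy in electronic energy between the separate, relaxed molecules of the two sides at ωB97M-V/def2-TZVP//B3LYP-D3(BJ)/def2-SVP in the gas phase for the nitro member, -20.8 kcal/mol, is lower than that for the trifluoroacetyl member, -17.5 kcal/mol.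

Does the C5-C4 distance at the transition state go along with the barrier here?

In this pair the lower barrier in electronic energy above the separated molecules at ωB97M-V/def2-TZVP//B3LYP-D3(BJ)/def2-SVP in the gas phase goes with the shorter C5-C4 distance at the transition state.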